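Student: How high is the barrier of `C/[C:8](C1CC1)=[S+:3]\[O-:7].FC(F)(F)[C:6]#[C:9]C(F)(F)F>>C[C@@:8]1(C2CC2)[S:3][O:7][C:9](C(F)(F)F)=[C:6]1C(F)(F)F`, and how much does that number depend on the level of theory?

Tutor: Let us begin with the bonds. Two new bonds form, C8-C6 and O7-C9. C8 is the carbon that carries the methyl and cyclopropyl groups, and it is drawn doubly bonded to S3. In the product, C8-S3 drops to a single bond. C6 and C9 are the two alkyne carbons, each bearing a trifluoromethyl group, and C6-C9 drops to a double bond. The step drawn here, read from left to right, is a 1,3-dipolar cycloaddition of a sulfine (a thiocarbonyl oxide) to an alkyne. At the saddle point the reacting atoms form a ring of five atoms.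

The saddle point and the minima on both sides were optimised at B3LYP-D3(BJ)/def2-SVP, and every other level here is a single point on those geometries. So three questions are open. How high is the barrier at the geometry's own level? What do the single points give? How far does each one stand from the geometry's own value?

Unless something else is named, an energy here is an electronic energy at B3LYP-D3(BJ)/def2-SVP in the gas phase, and a barrier is counted from the separated molecules. The calculation gives a barrier in electronic energy above the separated molecules at B3LYP-D3(BJ)/def2-SVP in the gas phase that comes to 3.4 kcal/mol. Take the single points one at a time. The first has a barrier in electronic energy above the separated molecules at B3LYP/def2-SVP//B3LYP-D3(BJ)/def2-SVP in the gas phase that comes to 13.4 kcal/mol. With a change of basis set comes a barrier in electronic energy above the separated molecules at B3LYP/6-31G(d)//B3LYP-D3(BJ)/def2-SVP in the gas phase that comes to 13.6 kcal/mol. The triple-zeta basis brings a barrier in electronic energy above the separated molecules at B3LYP-D3(BJ)/def2-TZVP//B3LYP-D3(BJ)/def2-SVP in the gas phase that comes to 13.6 kcal/mol. Turning to another functional and the same basis, we find a barrier in electronic energy above the separated molecules at ωB97M-V/def2-TZVP//B3LYP-D3(BJ)/def2-SVP in the gas phase that comes to 13.8 kcal/mol. The last single point yields a barrier in electronic energy above the separated molecules at ωB97X-D/6-311+G(d,p)//B3LYP-D3(BJ)/def2-SVP in the gas phase that comes to 10.9 kcal/mol.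

Now the reaction energies, in the same order. The geometry's own level has a reaction energy of -66.8 kcal/mol in electronic energy between the separate, relaxed molecules of the two sides at B3LYP-D3(BJ)/def2-SVP in the gas phase. Beside it stands a reaction energy of -56.4 kcal/mol in electronic energy between the separate, relaxed molecules of the two sides at B3LYP/def2-SVP//B3LYP-D3(BJ)/def2-SVP in the gas phase. Then comes a reaction energy of -54.4 kcal/mol in electronic energy between the separate, relaxed molecules of the two sides at B3LYP/6-31G(d)//B3LYP-D3(BJ)/def2-SVP in the gas phase. The triple-zeta basis brings a reaction energy of -45.4 kcal/mol in electronic energy between the separate, relaxed molecules of the two sides at B3LYP-D3(BJ)/def2-TZVP//B3LYP-D3(BJ)/def2-SVP in the gas phase. The two remaining single points have a reaction energy of -55.6 kcal/mol in electronic energy between the separate, relaxed molecules of the two sides at ωB97M-V/def2-TZVP//B3LYP-D3(BJ)/def2-SVP in the gas phase and a reaction energy of -61.9 kcal/mol in electronic energy between the separate, relaxed molecules of the two sides at ωB97X-D/6-311+G(d,p)//B3LYP-D3(BJ)/def2-SVP in the gas phase.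

Back to the barrier, and to your second question: how far does each level stand from the geometry's own? The dispersion term has an entry of its own: at B3LYP-D3(BJ)/def2-SVP, in electronic energy, the D3(BJ) dispersion term lowers the barrier, counted from the separated molecules, by 10.0 kcal/mol. With the dispersion term dropped and the basis set changed as well, going from B3LYP-D3(BJ)/def2-SVP to B3LYP/6-31G(d)//B3LYP-D3(BJ)/def2-SVP, in electronic energy in the gas phase, raises the barrier, counted from the separated molecules, by 10.2 kcal/mol. In the next comparison, going from B3LYP-D3(BJ)/def2-SVP to B3LYP-D3(BJ)/def2-TZVP//B3LYP-D3(BJ)/def2-SVP, in electronic energy in the gas phase, raises the barrier, counted from the separated molecules, by 10.2 kcal/mol. Among the remaining two, going from B3LYP-D3(BJ)/def2-SVP to ωB97M-V/def2-TZVP//B3LYP-D3(BJ)/def2-SVP, in electronic energy in the gas phase, raises the barrier, counted from the separated molecules, by 10.4 kcal/mol. Finally, going from B3LYP-D3(BJ)/def2-SVP to ωB97X-D/6-311+G(d,p)//B3LYP-D3(BJ)/def2-SVP, in electronic energy in the gas phase, raises the barrier, counted from the separated molecules, by 7.5 kcal/mol.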